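Student: How high is the barrier for `Fc1ccc(-c2cc[n:6][c:9]([N:3]=[N+:5]=[N-:4])c2)cc1>>Fc1ccc(-c2cc[n:6]3[n:4][n:5][n:3][c:9]3c2)cc1`, and what does its transition state look like?

Tutor: Start with what a forecaster had in hand before any calculation: the structures, the bonds that change, the level and the medium. It saw no number from the calculation, neither an energy nor a length, and it had to reason from what was drawn.

As drawn, from left to right, this step is an azide-tetrazole ring closure.

Read the left side of the arrow with care. C9 is a ring carbon bonded to the ring nitrogen N6, and it carries the azide chain. N3 stands next to C9, N5 stands in the middle of the chain, and N4 stands at its end. On the right side, N6 and N4 are joined, and the N6-N4 bond is the one that forms. The product has a five-membered ring sharing an edge with the six-membered ring. The fluorophenyl group stands on the ring carbon para to N6.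

Now the forecaster's line of thought. The forecaster pictured the lone pair of N6 attacking N4. It expected the lowest reactant minimum to have N4 rotated away from N6. The forecaster reasoned that reaching the reactive geometry would cost a rotation about C9-N3, and it thought this cost would add to the barrier. The forecaster judged that N6 would be a moderate nucleophile because it belonged to an azine. It expected the fluorophenyl group to raise the barrier a little. The forecaster concluded with one figure for the barrier. It pictured an N6-N4 bond that would still be long at the transition state, with the azide already bending. The forecaster concluded that the transition state would be central.

Now to the calculation. The saddle point between the two structures has a single imaginary frequency of 274i cm-1, and the path runs in one stage.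

Before any energy, a word on what the energies mean: unless something else is named, an energy here is a free energy (harmonic, 1 M) at ωB97M-V/def2-TZVP on geometries from B3LYP-D3(BJ)/def2-SVP in the gas phase, and a barrier is counted from the reactant at its lowest located minimum.

For the climb from the reactant, the calculation arrives at a 20.5 kcal/mol barrier in free energy (harmonic, 1 M) above the reactant at its lowest located minimum at ωB97M-V/def2-TZVP//B3LYP-D3(BJ)/def2-SVP in the gas phase. The blind forecast of 24.0 kcal/mol for the barrier in free energy (harmonic, 1 M) above the reactant at its lowest located minimum at ωB97M-V/def2-TZVP//B3LYP-D3(BJ)/def2-SVP in the gas phase came out 3.5 kcal/mol too high. Between reactant and product lies a -2.0 kcal/mol reaction energy in free energy (harmonic, 1 M) between the separate, relaxed molecules of the two sides at ωB97M-V/def2-TZVP//B3LYP-D3(BJ)/def2-SVP in the gas phase.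

Next comes the geometry of the new bond. The optimised saddle point has N6-N4 at 1.98 Å at the transition state. The forecast of 1.95 Å for N6-N4 came out 0.03 Å too short, which counts as a hit. The same bond then ends with N6-N4 at 1.35 Å at the product end of the path.

For the electrons, one convention applies: bond orders are Wiberg bond orders in the IAO basis and charges are IAO charges, at B3LYP-D3(BJ)/def2-SVP. The new bond carries an N6-N4 bond order of 0.45 at the transition state, and N6-N4 has covered 37% of the way to its product bond order. Elsewhere in the chain, the same point has a C9-N3 bond order of 1.18 and an N5-N4 bond order of 2.09.

The two atoms of the new bond can be read the same way. The attacking ring atom has -0.32 e on N6 at the reactant end of the path and -0.19 e on N6 at the transition state. Its partner at the chain end has -0.13 e on N4 at the reactant end of the path and -0.07 e on N4 at the transition state.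

Where on the path, then, does the transition state stand? The blind forecast that the transition state would be central does not hold: this is an early transition state.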